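On the board we put `C[C:7](O)=[O:12].C[N:8](N)[C:5](=O)O>>C[C:7](O)([O:12][C:5](=O)O)[N:8](C)N`, the first reaction, and beside it `O=[C:10]1N[C:1]1(CO)[OH:9].C=[C:6]=[CH2:14]>>C=[C:6]([C:10](=O)N[C:1](CO)=[O:9])[CH3:14]`, the second reaction. We take them in that order and read each drawing slowly, atom by atom, asking who is bonded to whom on the left and who on the right.

We start with the first reaction. In goes acetic acid, `C[C:7](O)=[O:12]`: its carbon C7 bears a methyl group and a hydroxyl group, and it is doubly bonded to the carbonyl oxygen O12. Beside it stands `C[N:8](N)[C:5](=O)O`, a carbamic acid. In that molecule N8 bears a methyl group, an amino group and C5, and C5 carries a carbonyl oxygen and a hydroxyl group. The right-hand side of the arrow is `C[C:7](O)([O:12][C:5](=O)O)[N:8](C)N`. We trace N8 across the arrow: on the left it is bonded to C5, on the right to C7. N8-C5 breaks. N8-C7 forms, and C5-O12 forms. C7-O12 drops to a single bond. That makes two bonds that form and one that breaks, with one double bond given up as well. Going round the reacting atoms, from N8 to C7, on to O12, then C5 and back to N8, we see that at the transition state they form a ring of four atoms.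

What is there at the end that was not there at the start? C7 now has four single bonds: to the methyl carbon, to its hydroxyl oxygen, to N8 and to O12. O12 has become a bridge between C7 and C5, and the unit around C5 is now a half ester of carbonic acid. The nitrogen that held C5 on the left holds C7 on the right, with its methyl and amino groups still in place. No hydrogen changes its atom anywhere in the drawing.

Each barrier is counted from the separated molecules; all stand at ωB97M-V/def2-TZVP on geometries from B3LYP-D3(BJ)/def2-SVP in the gas phase. Zero-point and thermal terms come from a frequency calculation at B3LYP-D3(BJ)/def2-SVP, at 298.15 K. For the first reaction, in kcal/mol: 40.7 in electronic energy, 41.5 with zero-point energy, 40.4 as an enthalpy, 55.9 as a free energy (harmonic, 1 atm), 53.9 as a free energy (low modes after Grimme, 1 M).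

Back at the board, we turn to the second reaction. In goes `O=[C:10]1N[C:1]1(CO)[OH:9]`, a lactam whose ring holds three atoms: C10, the ring nitrogen and C1. C10 carries the carbonyl oxygen. C1 carries a hydroxymethyl group and the hydroxyl group O9-H9. Next to it stands allene, `C=[C:6]=[CH2:14]`, with C6 in the middle and C14 at one end. The right-hand side is `C=[C:6]([C:10](=O)N[C:1](CO)=[O:9])[CH3:14]`. Reading across the arrow, C10-C1 breaks, and the ring of three atoms opens. C10-C6 forms. O9-H9 breaks and C14-H9 forms, which carries H9 from oxygen over to carbon. C1-O9 rises to a double bond, and C14-C6 drops to a single bond. Going round the reacting atoms, from H9 to O9, on to C1, C10, C6, C14 and back to H9, we see that at the transition state they form a ring of six atoms. At the end the nitrogen sits between two carbonyl carbons, in an open-chain imide. C14 has become a methyl group on C6, and the other end of the allene keeps its double bond to C6.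

For the second reaction, in kcal/mol: 41.8 in electronic energy, 39.8 with zero-point energy, 39.3 as an enthalpy, 49.7 as a free energy (harmonic, 1 atm), 49.0 as a free energy (low modes after Grimme, 1 M). At 298.15 K a move of the standard state from 1 atm to 1 M takes 1.9 kcal/mol (RT ln 24.46) off both free-energy barriers: two molecules become one saddle point in each reaction. What is left of the last step once the standard state is set aside, about -0.2 in the first reaction and about +1.2 kcal/mol in the second, is the low modes' treatment after Grimme.

What do the two drawings share? Each has a carbonyl carbon that trades one neighbour for another. In the first reaction C5 gives up its nitrogen and takes an oxygen. In the second reaction C10 gives up a ring carbon and takes C6. The drawings part in other places. A ring opens in the second reaction, and the first reaction has no ring in its drawing at all. The first reaction gives up a carbon-oxygen double bond. The second reaction makes a carbon-oxygen double bond at C1 and gives up a carbon-carbon double bond of the allene. H9 sits at two of the changing bonds in the second reaction. Every changing bond in the first reaction joins carbon, nitrogen or oxygen.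

On the board, side by side, one or more of the bonds that form or break in the second reaction end at a hydrogen atom, in the first reaction none does; both start from two molecules and end as one; the two are paired because their electronic barriers lie within 5.0 kcal/mol, their heavy atoms within three, they share no molecule and are not of one class. In electronic energy the second reaction's barrier is the higher by 1.1 kcal/mol; in free energy (low modes after Grimme, 1 M) the first reaction's is, by 4.9 kcal/mol: the order has turned round. Zero-point energy changes the first reaction's barrier less the second's by +2.8, the step to enthalpy by -0.6, the step to free energy by +5.1 and the last step by -1.3 kcal/mol; a plus raises the first reaction's barrier against the second's. The largest of the four parts is that of the step to free energy; among pairs of this kind (a hydrogen at the changing bonds in one reaction alone; both from two molecules to one) chosen as this one is, computed alike, in which one step leads at all, it is that step in 42 of every 100; what the step to free energy gives, the last step takes back in part. From enthalpy to free energy (harmonic, 1 atm) the first reaction's barrier shifts by +15.5 and the second reaction's by +10.4 kcal/mol; 5.1 kcal/mol lies between the two steps, and the higher one is the first reaction's. Of the first reaction's step of +15.5 kcal/mol from enthalpy to free energy (harmonic, 1 atm), translation gives +10.9, rotation +6.3, the vibrations -1.7 kcal/mol. The second reaction's step from enthalpy to free energy (harmonic, 1 atm), +10.4 kcal/mol, by its parts: +10.7 from translation, +4.7 from rotation, -5.0 kcal/mol from vibrations. The gap between the two steps comes from the vibrations, 3.3 kcal/mol, and, the same way, from the motion of whole molecules (translation and rotation), 1.8 kcal/mol; the larger of the two differences comes from the vibrations in 17 of 100 pairs of this kind in which this step leads. As in 67 of 100 pairs of this kind, the reaction with a hydrogen among the atoms whose bonds form or break has the lower zero-point step; this share is counted over all pairs of the kind, and asks only which zero-point step is the lower.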